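Start with what the drawing alone can vouch for. In `CC[C@@H]1[C@@H](C=O)[C@H:6]2[CH:5]=[CH:3][C@@H:8]1[N:2]=[N:9]2` C6 carries N9 and stands next to the ring carbon with the formyl group. C8 carries N2 and stands next to the ring carbon with the ethyl group. N2 and N9 share a double bond, C5 and C3 share another, and C5 is bonded to C6 while C3 is bonded to C8. The step as drawn is `CC[C@@H]1[C@@H](C=O)[C@H:6]2[CH:5]=[CH:3][C@@H:8]1[N:2]=[N:9]2>>CC[C@@H]1[C@@H](C=O)[CH:6]=[CH:5][CH:3]=[CH:8]1.[N:2]#[N:9]`. As drawn, from left to right, this step is a retro-Diels-Alder loss of dinitrogen from the bridged adduct of an azine and an alkene or allene. C8-N2 and N9-C6 break. The two nitrogen atoms depart as `N#N`, and the carbon ring remains as `CC[C@H]1C=CC=C[C@@H]1C=O`.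

The forecaster argued from the stability of dinitrogen that the step should release a great deal of energy. It reasoned that so exothermic a step should reach its transition state early and run in one smooth stage. The forecaster pictured the formyl group lowering the cost of stretching N9-C6 as C6 took on double-bond character, which is probably mistaken, since a saturated carbon keeps that group out of conjugation with C6. The ethyl group next to C8 was thought to offer no comparable help. The forecaster concluded that N9-C6 would run a little ahead of C8-N2. The forecaster assumed that the alkene bridge would assist the loss of dinitrogen and that the functional would slightly underestimate the barrier.

Turning to the calculation, unless something else is named, an energy here is an electronic energy at B3LYP-D3(BJ)/def2-SVP in the gas phase and a barrier is counted from the minimum at the reactant end of the path. The bond orders are of Wiberg's kind, in the IAO basis and the charges are IAO charges.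

How many stages does the path take, and can a stop hide between the loss of C8-N2 and the loss of N9-C6? The blind forecast that the path would run in one stage holds: the path has a single stage.

Where does the transition state lie? The transition state lies at 25% of the stretch of the path in which the bonds change.

What do C8-N2 and N9-C6 look like at that place? 25% of the way along the stretch of the path in which the bonds change, the electronic energy at B3LYP-D3(BJ)/def2-SVP in the gas phase lies 6.5 kcal/mol above the minimum at the reactant end of the path; C8-N2 measures 1.80 Å (bond order 0.60), N9-C6 measures 1.84 Å (0.58).

How high is the barrier, asked at two levels? The calculation gives a 10.0 kcal/mol barrier at ωB97M-V/def2-TZVP//B3LYP-D3(BJ)/def2-SVP in the gas phase, in electronic energy, above the minimum at the reactant end of the path, and beside it stands a 6.5 kcal/mol barrier at B3LYP-D3(BJ)/def2-SVP in the gas phase, in electronic energy, above the minimum at the reactant end of the path. The blind forecast of 32.0 kcal/mol for the barrier in electronic energy above the minimum at the reactant end of the path at B3LYP-D3(BJ)/def2-SVP in the gas phase came out 25.5 kcal/mol too high.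

How far have the two carbon-nitrogen bonds travelled at the top? The blind forecast that the transition state would be early holds: the two breaking bonds have made 36% of their change in bond order at the transition state, on average: by that measure (under 40% early, over 60% late) it is early; where it lies on the way, in per cent of the stretch, is another measure.

Is either of C8-N2 and N9-C6 out in front there? N9-C6 and C8-N2 are about equally far along at the transition state.

And along the whole stretch, which of the two moves sooner? The blind forecast that N9-C6 would change before C8-N2 along the path does not hold: along the path N9-C6 and C8-N2 change together.

Where does each bond pass its midpoint? C8-N2 reaches half of its change at 35% of the stretch of the path in which the bonds change, and N9-C6 reaches half of its change at 34% of that stretch.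

How much of C8-N2 and N9-C6 remains on the far side of the transition state? 97% of the way along the stretch of the path in which the bonds change, the electronic energy at B3LYP-D3(BJ)/def2-SVP in the gas phase lies 23.9 kcal/mol below the minimum at the reactant end of the path; C8-N2 measures 2.51 Å (bond order 0.05), N9-C6 measures 2.51 Å (0.05). The path goes on beyond the point at 97% of that stretch: the energy there is still 12.0 kcal/mol above the minimum at the product end of the path. The calculation assigns the step a -35.9 kcal/mol reaction energy at B3LYP-D3(BJ)/def2-SVP in the gas phase, in electronic energy, between the minima at the two ends of the path.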